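Let us put the ether on the board: `C/[CH:1]=[CH:9]/[CH2:7][O:10][c:3]1cc[c:6](C)[cH:4][cH:5]1`. O10 links the ring carbon C3 to the methylene carbon C7. C7 is bonded to C9, and C9 is double-bonded to C1, which carries a methyl group. In the ring, C5 sits next to C3 and bears a hydrogen. C4 is its other neighbour, and C6, opposite C3 in the ring, carries the second methyl group. The product is `C[C@@H:1]([CH:9]=[CH2:7])[C@H:5]1[C:3](=[O:10])C=C[C:6](C)=[CH:4]1`. Reading one drawing against the other, C5-C1 forms and O10-C7 breaks. C3-O10 rises to a double bond, as does C7-C9, while C9-C1 drops to a single bond. The atoms O10, C3, C5, C1, C9 and C7 make up the six-membered ring of the transition state, in the boat shape. C4 and C6 lie outside that ring, and C4-C6 is among the bonds that change.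

What would we say with the structures alone? A forecaster who saw nothing else reasoned that the ether bond is weakened by its conjugation to the ring. It reasoned that the allyl part can leave with some separation of charge, so the carbon-oxygen bond should change before the new carbon-carbon bond. The forecaster expected no intermediate, a single passage over one saddle point. The forecaster thought that the ring gives up its stabilisation on the way to the dienone, which would push the saddle point toward the product side. It concluded all the same that the position should be called central. For the height, the forecaster argued that the boat costs extra through eclipsing and poorer overlap between the two termini, and it expected a barrier above what a chair would need.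

Now we walk along the path. Two conventions before any number: barriers are counted from the minimum at the reactant end of the path; unless something else is named they are given in electronic energy, in the gas phase, at B3LYP-D3(BJ)/def2-SVP; and bond orders are Wiberg bond orders in the IAO basis.

We stop in the middle of the stretch and look at the two ends of the six-membered ring, the ether bond on one side and the carbon-carbon contact on the other: 50% into the stretch of the path in which the bonds change, the electronic energy at B3LYP-D3(BJ)/def2-SVP in the gas phase stands at 35.2 kcal/mol above the minimum at the reactant end of the path; C5-C1 is 2.40 Å long (bond order 0.25), O10-C7 is 2.25 Å long (0.24).

Where is the top? In the calculation the transition state comes at 57% of the stretch of the path in which the bonds change. The climb to it comes out as a barrier of 35.5 kcal/mol in electronic energy above the minimum at the reactant end of the path at B3LYP-D3(BJ)/def2-SVP in the gas phase. On the same geometries we also have a barrier of 42.7 kcal/mol in electronic energy above the minimum at the reactant end of the path at ωB97M-V/def2-TZVP//B3LYP-D3(BJ)/def2-SVP in the gas phase. On the height, the blind forecast of 36.0 kcal/mol for the barrier in electronic energy above the minimum at the reactant end of the path at B3LYP-D3(BJ)/def2-SVP in the gas phase lies 0.5 kcal/mol over the calculated value and counts as a hit.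

Which of the two bonds is further on at that top? There, O10-C7 is further along than C5-C1 at the transition state. As for the sequence over the whole stretch, the blind forecast that O10-C7 would change before C5-C1 along the path holds: along the path O10-C7 changes before C5-C1. The forecast that the transition state would be central holds: judged by how far the bond changes have come, the transition state is central.

Next we go almost to the end of the stretch and look at the same two distances again, with C1 now close to C5 and C7 away from O10: 97% into the stretch of the path in which the bonds change, the electronic energy at B3LYP-D3(BJ)/def2-SVP in the gas phase stands at 25.1 kcal/mol above the minimum at the reactant end of the path; C5-C1 is 1.71 Å long (bond order 0.83), O10-C7 is 2.65 Å long (0.02).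

That leaves the shape of the profile between the two ends: the blind forecast that the path would run in one stage holds: the path runs in one stage.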